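Notes to self on this step. The forecaster saw the structures, the bonds that change, the level, the medium and the question; it saw no number from the calculation, neither an energy nor a distance.

The step as drawn: `CCC(=O)[C:7]1=[CH:3][C@@H:9]2CC[C@H:4]1[C:6]2=[O:8]>>CCC(=O)[C:7]1=[CH:4]CC[CH:9]=[CH:3]1.[C-:6]#[O+:8]`. The step drawn here, read from left to right, is a cheletropic loss of carbon monoxide from a cyclic ketone to a diene.

Reading the left side: the reactant is a bicycle built on a six-membered ring, and a one-atom carbonyl bridge spans that ring. The ring holds one double bond, and a propanoyl group stands on one of its alkene carbons. In labels, C6 bears O8 and is bonded to the two bridgeheads, C4 and C9. C7 carries the propanoyl group and is double-bonded to C3. C4 is bonded to C7, and C9 is bonded to C3. Two bonds break, C9-C6 and C4-C6, and C6 leaves with O8 as carbon monoxide. On the right side the ring is a diene: C9-C3 rises to a double bond, C7-C4 rises to a double bond, and C3-C7 drops to a single bond, while in the carbon monoxide C6-O8 rises to a triple bond.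

The forecaster reasoned that the leaving molecule would be exceptionally stable. It also reasoned that the ring would gain a conjugated diene. On those grounds it expected a strongly exothermic step with an easy climb. The forecaster concluded that the barrier would be low. The forecaster expected an early transition state because the step should be easy and strongly exothermic. It pictured both bridge bonds stretched moderately at that point. The forecaster reasoned that the propanoyl group would pull electron density toward C7. That pull should leave C4-C6 stretched somewhat beyond C9-C6.

Now the calculation. The saddle point between these two ends has a single imaginary frequency of 484i cm-1, and the path runs in one stage. C9-C6 makes up 29% of the stretching of the two breaking bonds in the imaginary mode, and C4-C6 makes up 71% of the stretching of the two breaking bonds in the imaginary mode.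

Taking the bridge bonds one at a time, the optimised structures have a C9-C6 distance of 1.56 Å at the reactant end of the path and a C9-C6 distance of 2.27 Å at the transition state. The forecast of 2.12 Å for C9-C6 was 0.15 Å too short, which counts as a hit. The other bridge bond comes with a C4-C6 distance of 1.55 Å at the reactant end of the path and a C4-C6 distance of 1.99 Å at the transition state. The forecast of 2.25 Å for C4-C6 was 0.26 Å too long. The forecast that C4-C6 would be stretched beyond C9-C6 does not hold: C9-C6 is the longer of the two at the transition state.

By bond order is meant the Wiberg bond order in the IAO basis, by charge the IAO charge, at B3LYP-D3(BJ)/def2-SVP. C9-C6 stands at 67% of its change in bond order at the transition state, and C4-C6 stands at 50% of its change in bond order. On average the two breaking bonds stand at 59% of their change in bond order, with a synchronicity of 0.85 at the transition state. On the look of the saddle point, the blind forecast that the transition state would be early does not hold: the transition state is central. At the transition state, C9-C6 is further along than C4-C6. In the same structure, the bond order of C4-C6 at the transition state, 0.46, is larger than that of C9-C6, 0.30.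

Around the ring the saddle point has a C9-C3 bond order of 1.48 at the transition state, a C7-C4 bond order of 1.30 and a C3-C7 bond order of 1.33. The departing carbonyl unit has a C6-O8 bond order of 2.26.

Charges next, each atom at both points. The bridge carbon appears as C6 with a charge of 0.40 e at the reactant end of the path and C6 with a charge of 0.20 e at the transition state. One bridgehead appears as C9 with a charge of -0.17 e at the reactant end of the path and C9 with a charge of -0.12 e at the transition state. The other appears as C4 with a charge of -0.16 e at the reactant end of the path and C4 with a charge of -0.07 e at the transition state.

Now the energies. Energies are given in electronic energy at PBE0-D3(BJ)/def2-SVP//B3LYP-D3(BJ)/def2-SVP in the gas phase, unless something else is named, and a barrier is counted from the minimum at the reactant end of the path. Between the two ends of the step the calculation places an 18.4 kcal/mol reaction energy in electronic energy between the minima at the two ends of the path at PBE0-D3(BJ)/def2-SVP//B3LYP-D3(BJ)/def2-SVP in the gas phase. At this level the step is uphill, so the forecast of a strongly exothermic step does not hold. How high is the saddle point itself? With the saddle point and the minima on both sides kept as optimised at B3LYP-D3(BJ)/def2-SVP, the barrier in electronic energy above the minimum at the reactant end of the path in the gas phase comes to 32.8 kcal/mol at B3LYP-D3(BJ)/def2-SVP, 30.1 kcal/mol at B3LYP-D3(BJ)/def2-TZVP, 34.5 kcal/mol at M06-2X/6-31G(d), 33.6 kcal/mol at M06-2X/def2-TZVP and 39.7 kcal/mol at PBE0-D3(BJ)/def2-SVP. The blind forecast of 18.0 kcal/mol for the barrier in electronic energy above the minimum at the reactant end of the path at PBE0-D3(BJ)/def2-SVP//B3LYP-D3(BJ)/def2-SVP in the gas phase was 21.7 kcal/mol too low. This step's reaction energy is better taken from ωB97M-V/def2-TZVP, which on the same geometries gives +5.9 kcal/mol.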